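Take `O=[c:2]1[o:4][c:9](-c2ccc(Cl)cc2)[n:6][s:8]1` and put a 2-furyl group where the 4-chlorophenyl group sits, giving `O=c1oc(-c2ccco2)ns1`: what does that one swap do to the barrier for breaking up the ring?

Before any energy, I look at the drawing, as anyone who makes these rings would. Each molecule is a five-membered ring with a carbonyl group. Going round it, C2 carries the carbonyl oxygen, then come O4, C9, N6 and S8, and S8 closes back onto C2. The step as drawn for the chlorinated compound is `O=[c:2]1[o:4][c:9](-c2ccc(Cl)cc2)[n:6][s:8]1>>O=[C:2]=[O:4].Clc1ccc([C:9]#[N+:6][S-:8])cc1`. Two ring bonds break, C9-O4 and S8-C2. Carbon dioxide leaves with C2 and O4, while C9, N6 and S8 stay on the varied group as an open chain. In the product, C9-N6 is drawn as a triple bond and C2-O4 as a double bond.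

The swap is made directly on C9, an atom that loses a bond. S8 and C2 are both not bonded to C9. That leaves three questions. How high is the barrier in each case? Which ring bond has come further at the transition state? Does the swap change that answer?

Barriers are counted from the reactant at its lowest located minimum; unless something else is named they are given in electronic energy, in the gas phase, at ωB97M-V/def2-TZVP//B3LYP-D3(BJ)/def2-SVP. On the barrier itself, from the 4-chlorophenyl member to the 2-furyl member the barrier in electronic energy above the reactant at its lowest located minimum at ωB97M-V/def2-TZVP//B3LYP-D3(BJ)/def2-SVP in the gas phase goes up by 1.3 kcal/mol, from 42.0 kcal/mol to 43.3 kcal/mol.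

Now the transition states, one compound at a time. The bond orders are of Wiberg's kind, in the IAO basis and the charges are IAO charges, at B3LYP-D3(BJ)/def2-SVP. The bond to ask about is C9-O4, on the carbon that carries the group, and its partner for comparison is S8-C2. For the chlorinated compound, at the transition state of the 4-chlorophenyl member, C9-O4 is further along than S8-C2. Turning to the furan compound, at the transition state of the 2-furyl member, C9-O4 is further along than S8-C2.

Where on the path do these saddle points stand? The transition state is late in both members.

What about the progress of the breaking bonds, the charges on the ring atoms and the evenness of the change? Here the two members are about the same in the mean share of their change in bond order that the two breaking bonds have made, the charge on C9, the charge on S8, the charge on C2, the charge on O4 and the synchronicity, all at the transition state.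

Next comes the end of the step, with carbon dioxide gone and the open chain left behind: the reaction energy in electronic energy between the separate, relaxed molecules of the two sides at ωB97M-V/def2-TZVP//B3LYP-D3(BJ)/def2-SVP in the gas phase for the 4-chlorophenyl member, 22.3 kcal/mol, and that for the 2-furyl member, 21.8 kcal/mol, are about the same.

One final look at the barrier, this time from the method that produced the geometries: the barrier in electronic energy above the reactant at its lowest located minimum at B3LYP-D3(BJ)/def2-SVP in the gas phase for the 4-chlorophenyl member, 34.2 kcal/mol, and that for the 2-furyl member, 35.1 kcal/mol, are about the same.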